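Question: how does the ring-closing step `CC(=O)[C:2]#[N+:5][O-:8].C1CC1[CH:6]=[CH2:9]>>CC(=O)[C:2]1=[N:5][O:8][C@@H:6](C2CC2)[CH2:9]1` run, and how high is its barrier?

Start from the drawn structures. Partner A is `CC(=O)[C:2]#[N+:5][O-:8]`, which bears C2, N5 and O8, and partner B is `[CH2:9]=[CH:6]C1CC1`, which bears C6 and C9. In partner A an acetyl group sits on C2, which is drawn with a triple bond to the positively charged N5, and N5 carries the negatively charged O8. In partner B the internal alkene carbon C6 bears a cyclopropyl ring, while C9 is an unsubstituted methylene end. Two bonds form: C2-C9 forms and O8-C6 forms, so a ring closes in `CC(=O)C1=NO[C@@H](C2CC2)C1`. At the saddle point the reacting atoms make a ring of five atoms.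

From these structures the forecaster reasoned that the acetyl group lowers the empty orbital of the three-atom partner, so that the alkene's filled orbital would be the one that counts. It reasoned that both orbitals weigh heaviest on the carbon ends, so the carbon-carbon contact should be the more developed one and the shorter one at the saddle point. The oxygen end was expected to bond more weakly and to stay at a longer distance. The forecaster thought the acetyl group would ease the reaction, while bending the three-atom unit should still cost energy.

Now the geometry. The optimised saddle point has lengths of 2.18 Å for C2-C9 and 2.75 Å for O8-C6 at the transition state. For the carbon-carbon contact, the forecast of 2.20 Å for C2-C9 is 0.02 Å longer than the calculated value and counts as a hit. The forecast of 2.40 Å for O8-C6 is 0.35 Å shorter than the calculated value.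

How far has each bond come? On the conventions, charges are IAO charges and bond orders are Wiberg bond orders in the IAO basis, at B3LYP-D3(BJ)/def2-SVP. At this point C2-C9 has made 27% of its change in bond order at the transition state, and O8-C6 has made 14% of its change in bond order. As for the sequence, along the path O8-C6 lags behind C2-C9. The blind forecast that C2-C9 would be further along than O8-C6 at the transition state has the numbers leaning in its favour: they put C2-C9 ahead, though not by enough on every measure for a firm call.

Which way do electrons move? In the calculation partner B has given up 0.12 e of charge at the transition state.

Finally the energies: energies are given in electronic energy at ωB97M-V/def2-TZVP//B3LYP-D3(BJ)/def2-SVP in the gas phase, unless something else is named, and a barrier is counted from the separated molecules. What does bending each partner cost? Here the 14.9 kcal/mol of electronic energy to distort partner A, the 2.1 kcal/mol of electronic energy to distort partner B and the electronic interaction energy of -13.3 kcal/mol between them add up to the barrier of 3.7 kcal/mol in electronic energy above the separated molecules at B3LYP-D3(BJ)/def2-SVP in the gas phase. The climb itself comes out as an 8.9 kcal/mol barrier in electronic energy above the separated molecules at ωB97M-V/def2-TZVP//B3LYP-D3(BJ)/def2-SVP in the gas phase. The step ends at a reaction energy in electronic energy between the separate, relaxed molecules of the two sides at ωB97M-V/def2-TZVP//B3LYP-D3(BJ)/def2-SVP in the gas phase that comes to -55.9 kcal/mol. Regarding the height, the blind forecast of 11.0 kcal/mol for the barrier in electronic energy above the separated molecules at ωB97M-V/def2-TZVP//B3LYP-D3(BJ)/def2-SVP in the gas phase lies 2.1 kcal/mol over the calculated value.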